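Notes to self on the ring contraction of `C=[C:4]1[C:9](C)=[C:6](N)C[NH:7]1`. Start with what the drawing shows. The reactant is a five-membered ring that holds one nitrogen, N7. N7 carries a hydrogen and is joined on one side to C4 and on the other to a ring methylene group. C4 bears the exocyclic methylene group. C9 bears a methyl group. C6 bears the amino group and is joined to the same ring methylene that N7 is joined to. C6-C9 is drawn as a double bond, C4-C9 as a single bond.

What has to happen: N7-C4 breaks and N7-C6 forms. N7, C6 and the ring methylene then make a three-membered ring. C6-C9 drops to a single bond and C4-C9 rises to a double bond. C4 is then doubly bonded on both sides, to its methylene end and to C9. The reacting atoms N7, C4, C9 and C6 form a ring of four atoms at the transition state. Written out in full, this is `C=[C:4]1[C:9](C)=[C:6](N)C[NH:7]1>>C=[C:4]=[C:9](C)[C:6]1(N)C[NH:7]1`.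

Where is the fork? The bonds that change are the same on both paths. Path 1 ends at `C=[C:4]=[C:9](C)[C:6]1(N)C[NH:7]1`, drawn with no configuration at C6. Path 2 ends at `C=[C:4]=[C:9](C)[C@@:6]1(N)C[NH:7]1`, drawn with a defined configuration at C6. There is in fact no fork: the two paths are one and the same reaction, which gives both enantiomers from the achiral reactant. Any gap between the numbers of the two paths comes only from the shapes of the structures computed, not from the hand or stereo mark drawn.

From the structures alone, the forecaster reasoned that the reactant has no stereocentre and that C6 would be the only stereogenic element of the product. It reasoned that the two configurations at C6 should be mirror images, and that the transition states leading to them should be mirror images too. The forecaster expected that neither path would have a meaningful preference, with a barrier gap of essentially nothing.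

Convention for my energies: barriers are counted from the minimum at the reactant end of the path; unless something else is named they are given in electronic energy, in the gas phase, at ωB97M-V/def2-TZVP//B3LYP-D3(BJ)/def2-SVP. On the two barriers: the blind forecast that the two barriers would come out about the same holds: the barrier in electronic energy above the minimum at the reactant end of the path at ωB97M-V/def2-TZVP//B3LYP-D3(BJ)/def2-SVP in the gas phase on path 1, 89.9 kcal/mol, and that on path 2, 89.0 kcal/mol, are about the same.

Now each saddle point in turn, geometry to begin with. For path 1, N7-C6 at the transition state of path 1, 2.21 Å, is shorter than N7-C4, 2.50 Å. For path 2, N7-C6 at the transition state of path 2, 2.18 Å, is shorter than N7-C4, 2.39 Å. Setting the breaking bond of the two paths side by side, N7-C4 at the transition state of path 1, 2.50 Å, is longer than that bond at the transition state of path 2, 2.39 Å.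

How far along are the bonds? A note on the measure: the bond orders are of Wiberg's kind, in the IAO basis, at B3LYP-D3(BJ)/def2-SVP. In path 1, N7-C4 is further along than N7-C6 at the transition state of path 1, and the two forming and breaking bonds have made 54% of their change in bond order on average at the transition state of path 1. Likewise, at the transition state of path 2, N7-C4 is further along than N7-C6, and the two forming and breaking bonds have made 57% of their change in bond order on average at the transition state of path 2. Side by side, the mean share of their change in bond order that the two forming and breaking bonds have made at the transition state of path 1, 54%, and that at the transition state of path 2, 57%, are about the same. As for position along the path, the transition state is central in both paths. On how evenly the changes run, the synchronicity at the transition state of path 2, 0.67, is larger than that at the transition state of path 1, 0.58.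

The far ends of the paths are worth a line as well: the reaction energy in electronic energy between the minima at the two ends of the path at ωB97M-V/def2-TZVP//B3LYP-D3(BJ)/def2-SVP in the gas phase on path 2, 48.2 kcal/mol, is higher than that on path 1, 45.2 kcal/mol.

At the level of the geometries themselves, path 1 has an 86.9 kcal/mol barrier in electronic energy above the minimum at the reactant end of the path at B3LYP-D3(BJ)/def2-SVP in the gas phase on path 1. Path 2 comes to an 86.0 kcal/mol barrier in electronic energy above the minimum at the reactant end of the path at B3LYP-D3(BJ)/def2-SVP in the gas phase on path 2.

Back to the main question, the gap between the two paths: the barrier in electronic energy above the minimum at the reactant end of the path at ωB97M-V/def2-TZVP//B3LYP-D3(BJ)/def2-SVP in the gas phase of path 2 and that of path 1 lie 0.9 kcal/mol apart, which counts as about the same. Verdict to remember: path 2 and path 1 lie close in barrier and are the same reaction, so there is no winner to name.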